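`C[C:9]#[N+:2][CH-:5]/[CH:8]=[C:4](/C1OCCO1)[CH3:1]`

H1-C1 has to break and H1-C9 has to form, in the reaction drawn as `C[C:9]#[N+:2][CH-:5]/[CH:8]=[C:4](/C1OCCO1)[CH3:1]>>C/[CH:9]=[N:2]/[CH:5]=[CH:8]\[C:4](C1OCCO1)=[CH2:1]`. The step drawn here, read from left to right, is a [1,6] shift of hydrogen from a methyl group, cis to the dipole on the far carbon of the vinyl group, to the nitrile carbon of a C-vinyl nitrile ylide, giving a 2-azatriene.

Start with the two ends of the move. C1 is a methyl carbon on C4, and H1 is one of its hydrogens. C9 is the nitrile carbon, and it carries a methyl group of its own. As drawn on the left, C9 is triply bonded to N2, N2 bears the positive charge and C5, next along, bears the negative charge. The atoms between the two ends run C4, C8, C5, N2. The side group is a five-membered ring with two oxygens in it, and it stands on C4. On the right, C9 is doubly bonded to N2 and holds the former H1, while C1 has become a methylene end. The drawing also demands changes along the chain: C1-C4 rises to a double bond, C8-C5 rises to a double bond and C4-C8 drops to a single bond.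

That leaves plain questions. How stretched are the two bonds to H1 at the saddle point? How far has each one come? What charge does H1 carry on its way over? How high is the climb, and where does the step end?

A word on terms: by bond order is meant the Wiberg bond order in the IAO basis, by charge the IAO charge, at B3LYP-D3(BJ)/def2-SVP. The optimised saddle point has lengths of 1.42 Å for H1-C9 and 1.30 Å for H1-C1 at the transition state. The two ends of the path have H1-C1 measuring 1.10 Å at the reactant end of the path and H1-C9 measuring 1.11 Å at the product end of the path. In bond order, the saddle point has H1-C9 with a bond order of 0.40 at the transition state and H1-C1 with a bond order of 0.53. H1-C9 has covered 43% of the way to its product bond order, and H1-C1 has covered 44% of the way to its product bond order. At the transition state, H1-C1 and H1-C9 are about equally far along. Along the chain, the saddle point has C1-C4 with a bond order of 1.25 at the transition state, C8-C5 with a bond order of 1.32 and C4-C8 with a bond order of 1.50. The saddle point is central, and along the path the bonds change in one stage.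

As for the hydrogen itself, the calculation has 0.14 e on H1 at the reactant end of the path and 0.12 e on H1 at the transition state.

Now the energy. Unless something else is named, an energy here is an electronic energy at ωB97M-V/def2-TZVP on geometries from B3LYP-D3(BJ)/def2-SVP in the gas phase and a barrier is counted from the reactant at its lowest located minimum. For the climb, the calculation gives a barrier that comes to 15.1 kcal/mol above the reactant at its lowest located minimum, in electronic energy at ωB97M-V/def2-TZVP//B3LYP-D3(BJ)/def2-SVP in the gas phase. As computed, the step ends with a -23.9 kcal/mol reaction energy between the reactant and the product, each at its lowest located minimum, in electronic energy at ωB97M-V/def2-TZVP//B3LYP-D3(BJ)/def2-SVP in the gas phase.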